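B: How high is the barrier when this diazo compound gives up its nitrogen, and what does that number do from one level to another?

A: Begin with what is drawn, and take it patiently: `C[Si](C)(C)CC[CH2:2][C:6](=O)[CH:3]=[N+:9]=[N-:4]>>C[Si](C)(C)CC[CH2:2][CH:3]=[C:6]=O.[N:9]#[N:4]`. C6 is a carbonyl carbon with three neighbours: its oxygen, C3 and C2. C3 carries one hydrogen and the diazo group, in which N9 has the formal positive charge and the end atom N4 the formal negative charge. The chain on C6 holds three methylene groups, C2 among them, and a silicon atom with three methyl groups.

Now compare the two sides. C2-C3 forms. C2-C6 breaks, and C3-N9 breaks. C6-C3 rises to a double bond, N9-N4 rises to a triple bond, and N9 and N4 leave as a molecule of nitrogen. The chain has moved from C6 onto C3, and C6 keeps its oxygen.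

The step drawn here, read from left to right, is a Wolff rearrangement.

The saddle point and the minima on both sides were optimised at B3LYP-D3(BJ)/def2-SVP, and ωB97M-V/def2-TZVP and ωB97X-D/def2-TZVP are single points on those geometries. So two questions are open. What does going to each of those levels do to the barrier of this saddle point? And how high is the barrier at each level?

For the energies, the level is B3LYP-D3(BJ)/def2-SVP in the gas phase and the energies are given in electronic energy, unless something else is named; a barrier is counted from the reactant at its lowest located minimum.

Take the shifts one level at a time. Set against B3LYP-D3(BJ)/def2-SVP, ωB97M-V/def2-TZVP//B3LYP-D3(BJ)/def2-SVP lowers the barrier, counted from the reactant at its lowest located minimum, by 10.0 kcal/mol, both in electronic energy in the gas phase. Next, set against B3LYP-D3(BJ)/def2-SVP, ωB97X-D/def2-TZVP//B3LYP-D3(BJ)/def2-SVP lowers the barrier, counted from the reactant at its lowest located minimum, by 5.0 kcal/mol, both in electronic energy in the gas phase.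

Now the barriers themselves: keeping the structures of the saddle point and of the minima on both sides as B3LYP-D3(BJ)/def2-SVP gave them, the barrier in electronic energy above the reactant at its lowest located minimum in the gas phase is 43.6 kcal/mol at B3LYP-D3(BJ)/def2-SVP, 33.6 kcal/mol at ωB97M-V/def2-TZVP and 38.6 kcal/mol at ωB97X-D/def2-TZVP.

What about the two ends of the step, the reactant and the separate products? The step comes with a -22.2 kcal/mol reaction energy in electronic energy between the separate, relaxed molecules of the two sides at B3LYP-D3(BJ)/def2-SVP in the gas phase. Alongside it stand a -32.3 kcal/mol reaction energy in electronic energy between the separate, relaxed molecules of the two sides at ωB97M-V/def2-TZVP//B3LYP-D3(BJ)/def2-SVP in the gas phase and a -29.5 kcal/mol reaction energy in electronic energy between the separate, relaxed molecules of the two sides at ωB97X-D/def2-TZVP//B3LYP-D3(BJ)/def2-SVP in the gas phase.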